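`C/[N+:7]([CH2-:6])=[CH:1]/C.CS[C:4]#[C:5]C`

Two bonds have to be made in this step, C1-C5 and C6-C4, and no bond is drawn as breaking outright: `C/[N+:7]([CH2-:6])=[CH:1]/C.CS[C:4]#[C:5]C>>CS[C:4]1=[C:5](C)[C@H:1](C)[N:7](C)[CH2:6]1`. The molecule on the left is `[CH2-:6]/[N+:7](C)=[CH:1]\C`. Its three-atom unit runs C1, N7, C6. C1 carries a methyl group and a hydrogen and is drawn double-bonded to N7; N7 carries a methyl group and the formal positive charge; C6 is a methylene end with the formal negative charge. The other molecule is `C[C:5]#[C:4]SC`, whose triple bond joins C4 and C5. C4 bears the methylthio group and C5 a methyl group. Each new bond joins one end of the three-atom unit to one end of the triple bond. In the product, `CS[C:4]1=[C:5](C)[C@H:1](C)[N:7](C)[CH2:6]1`, a ring of five atoms has closed: C1, N7, C6, C4 and C5. C1-N7 drops to a single bond in this ring, and C5-C4 stands as the ring's double bond, where the left side draws a triple bond. N7 carries no formal charge in the product, and C1 has become a stereocentre.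

The step drawn here, read from left to right, is a 1,3-dipolar cycloaddition of an azomethine ylide to an alkyne.

The drawings leave open where along this change the energy peaks and how high that peak stands. Energies are given in electronic energy at B3LYP-D3(BJ)/def2-SVP in the gas phase and a barrier is counted from the complex of the two partners, unless something else is named. Further, by bond order is meant the Wiberg bond order in the IAO basis, by charge the IAO charge.

The four atoms to watch are C1, C5, C6 and C4. Along the path, 3% of the way along the stretch of the path in which the bonds change, the electronic energy at B3LYP-D3(BJ)/def2-SVP in the gas phase lies 2.6 kcal/mol above the complex of the two partners; C1-C5 measures 2.75 Å (bond order 0.08), C6-C4 measures 2.83 Å (0.07).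

Where, on the way to closing C1-C5 and C6-C4, does the transition state lie? The transition state is reached at 27% of the stretch of the path in which the bonds change. How high does it stand? The calculation finds a barrier that comes to 4.6 kcal/mol in electronic energy above the complex of the two partners at B3LYP-D3(BJ)/def2-SVP in the gas phase. The second figure for the same transition state is a barrier that comes to 5.5 kcal/mol in electronic energy above the complex of the two partners at ωB97M-V/def2-TZVP//B3LYP-D3(BJ)/def2-SVP in the gas phase. How far have C1-C5 and C6-C4 changed at that point? At the transition state the two forming bonds stand, on average, at 19% of their change in bond order; under 40% counts as early and over 60% as late, so it is early; the per cent of the stretch measures something else, the place on the way. The path runs in one stage.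

Beyond the transition state, the bonds to read are again C1-C5 and C6-C4. Here, 48% of the way along the stretch of the path in which the bonds change, the electronic energy at B3LYP-D3(BJ)/def2-SVP in the gas phase lies 1.0 kcal/mol below the complex of the two partners; C1-C5 measures 2.12 Å (bond order 0.50), C6-C4 measures 2.30 Å (0.44).

The path goes on beyond the point at 48% of that stretch: the energy there is still 75.0 kcal/mol above the minimum at the product end of the path. The computed path has a reaction energy of -76.0 kcal/mol in electronic energy between the minima at the two ends of the path at B3LYP-D3(BJ)/def2-SVP in the gas phase.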